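How high is the barrier of the step `C[C:1]#[N+:2][O-:9].C/[CH:8]=[N:7]/c1ccc([N+](=O)[O-])cc1>>C[C:1]1=[N:2][O:9][C@H:8](C)[N:7]1c1ccc([N+](=O)[O-])cc1`, and on what does that number depend?

The ring in which the bonds change has five atoms: C1, N2 and O9 of `C[C:1]#[N+:2][O-:9]`, and C8 and N7 of `C/[CH:8]=[N:7]/c1ccc([N+](=O)[O-])cc1`. C1-N7 forms and O9-C8 forms, and these two new bonds close the ring. C1-N2 drops to a double bond, and N7-C8 drops to a single bond. In the drawn product, the methyl group stands on C1, a second methyl group on C8 and the nitrophenyl group on N7. The step drawn here, read from left to right, is a 1,3-dipolar cycloaddition of a nitrile oxide to an imine.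

Three questions are open. How high does the saddle point stand above the two separated molecules? How does that figure move from one kind of energy to the next? And how does it move from one level of theory to the next, on the same structures?

For all that comes, unless the sentence names something else, read every energy as electronic energy at ωB97M-V/def2-TZVP on geometries from B3LYP-D3(BJ)/def2-SVP in the gas phase and every barrier as measured from the separated molecules. On this footing, the calculation finds a 9.1 kcal/mol barrier at ωB97M-V/def2-TZVP//B3LYP-D3(BJ)/def2-SVP in the gas phase, in electronic energy, above the separated molecules.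

Now the kinds of energy, one at a time, beginning with the zero-point energy. With that term included, the step has a 10.2 kcal/mol barrier at ωB97M-V/def2-TZVP//B3LYP-D3(BJ)/def2-SVP in the gas phase, in electronic energy with zero-point energy, above the separated molecules.

The enthalpy of activation is the enthalpy of the saddle point minus the enthalpy of the separated molecules. For this step, the computed value is a 9.5 kcal/mol barrier at ωB97M-V/def2-TZVP//B3LYP-D3(BJ)/def2-SVP in the gas phase, in enthalpy, above the separated molecules. Set beside the bare electronic energy, the barrier, counted from the separated molecules, moves by 0.4 kcal/mol when enthalpy takes the place of electronic energy at B3LYP-D3(BJ)/def2-SVP in the gas phase: the two values count as about the same.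

Free energy comes next, and the harmonic treatment gives a 22.4 kcal/mol barrier at ωB97M-V/def2-TZVP//B3LYP-D3(BJ)/def2-SVP in the gas phase, in free energy (harmonic, 1 atm), above the separated molecules. The barrier, counted from the separated molecules, rises by 13.3 kcal/mol when free energy (harmonic, 1 atm) takes the place of electronic energy at B3LYP-D3(BJ)/def2-SVP in the gas phase. The treatment of the low modes then leads to a 23.0 kcal/mol barrier at ωB97M-V/def2-TZVP//B3LYP-D3(BJ)/def2-SVP in the gas phase, in free energy (low modes after Grimme, 1 atm), above the separated molecules. The standard state is the remaining choice. Moving to the molar standard state gives a 20.5 kcal/mol barrier at ωB97M-V/def2-TZVP//B3LYP-D3(BJ)/def2-SVP in the gas phase, in free energy (harmonic, 1 M), above the separated molecules in the harmonic treatment. With the low modes treated as before, the same choice gives a 21.1 kcal/mol barrier at ωB97M-V/def2-TZVP//B3LYP-D3(BJ)/def2-SVP in the gas phase, in free energy (low modes after Grimme, 1 M), above the separated molecules.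

The level of theory is the other open question, and here the geometries stay fixed. Level after level on the same structures (the saddle point and the minima on both sides, from B3LYP-D3(BJ)/def2-SVP), the barrier in electronic energy above the separated molecules in the gas phase reads 6.1 kcal/mol at B3LYP-D3(BJ)/def2-SVP, 4.7 kcal/mol at B3LYP-D3(BJ)/6-31G(d), 12.5 kcal/mol at M06-2X/def2-TZVP, 9.1 kcal/mol at ωB97X-D/def2-SVP and 9.1 kcal/mol at ωB97M-V/def2-TZVP. Each of the other levels has its own offset from the level of the geometries. With B3LYP-D3(BJ)/def2-SVP as the reference, B3LYP-D3(BJ)/6-31G(d)//B3LYP-D3(BJ)/def2-SVP gives a barrier, counted from the separated molecules, that is 1.4 kcal/mol lower, in electronic energy in the gas phase. Next, with B3LYP-D3(BJ)/def2-SVP as the reference, M06-2X/def2-TZVP//B3LYP-D3(BJ)/def2-SVP gives a barrier, counted from the separated molecules, that is 6.4 kcal/mol higher, in electronic energy in the gas phase. Then, with B3LYP-D3(BJ)/def2-SVP as the reference, ωB97X-D/def2-SVP//B3LYP-D3(BJ)/def2-SVP gives a barrier, counted from the separated molecules, that is 3.0 kcal/mol higher, in electronic energy in the gas phase.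

The step ends in `CC1=NO[C@H](C)N1c1ccc([N+](=O)[O-])cc1`. The step has a reaction energy of -29.1 kcal/mol at B3LYP-D3(BJ)/def2-SVP in the gas phase, in electronic energy, between the minima at the two ends of the path. The path has a reaction energy of -35.0 kcal/mol at ωB97M-V/def2-TZVP//B3LYP-D3(BJ)/def2-SVP in the gas phase, in electronic energy, between the minima at the two ends of the path.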